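What does replacing one hydrogen on the carbon end of a diazo compound by a methyl group do to the barrier of its cycloaddition to a terminal alkyne, and to the transition state of that step?

The hydrogen member is drawn as `[CH2:3]=[N+:7]=[N-:2].CN(C)C(=O)C[C:9]#[CH:6]>>CN(C)C(=O)C[C:9]1=[CH:6][CH2:3][N:7]=[N:2]1`. Its dipole has two hydrogens on C3, with N7 in the centre and N2 at the terminus. In the alkyne, C6 is the terminal carbon and bears one hydrogen, while C9 bears the methylene that leads to the dimethylamide group. The methyl member starts instead from `C[CH:3]=[N+:7]=[N-:2]` and keeps the same alkyne, `[CH:6]#[C:9]CC(=O)N(C)C`. As drawn, C3-C6 and N2-C9 are the two new bonds, and the product ring has five atoms: C3, N7, N2, C9 and C6. C3-N7 drops to a single bond, and C6-C9 drops from a triple to a double bond. The methyl group therefore sits directly on an atom that gains a bond, and the partner atom of that bond, C6, carries no group beyond its hydrogen.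

From the structures one would expect the diazo compound to act as the donor toward an unactivated alkyne. The forecaster reasoned that a methyl group on C3 would push electron density into the dipole and raise its occupied frontier orbital. It reasoned that the methyl should also stabilise partial positive character on C3. The forecaster judged that the penalty for placing the methyl at the forming bond would be small since C6 would offer an open site. The forecaster concluded that the methyl member should have the lower barrier by a narrow margin.

The setting, unless another is named: electronic energy, ωB97M-V/def2-TZVP//B3LYP-D3(BJ)/def2-SVP, the gas phase, with a barrier measured from the separated molecules. The blind forecast that the methyl member would have the lower barrier holds: the barrier in electronic energy above the separated molecules at ωB97M-V/def2-TZVP//B3LYP-D3(BJ)/def2-SVP in the gas phase for the methyl member, 13.9 kcal/mol, is lower than that for the hydrogen member, 16.3 kcal/mol. For the size of the effect, the blind forecast of 1.0 kcal/mol for the gap by which the methyl member would lie below the other, both barriers taken in electronic energy above the separated molecules at ωB97M-V/def2-TZVP//B3LYP-D3(BJ)/def2-SVP in the gas phase, came out 1.4 kcal/mol too small, which counts as a hit. The barrier in electronic energy above the separated molecules at ωB97M-V/def2-TZVP//B3LYP-D3(BJ)/def2-SVP in the gas phase of the methyl member lies 2.4 kcal/mol below that of the hydrogen member.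

Attention now turns to each transition state. The methyl group stands on C3. The next bond to ask about is C3-C6, and then N2-C9 at the other end of the dipole. By bond order is meant the Wiberg bond order in the IAO basis, at B3LYP-D3(BJ)/def2-SVP. For these two bonds and the balance between them, the two members are about the same in the C3-C6 distance, the N2-C9 distance, the mean share of their change in bond order that the two forming bonds have made and the synchronicity, all at the transition state. On the position along the path, the transition state is early in both members.

The step ends at the ring, `CN(C)C(=O)CC1=CCN=N1` for the hydrogen member and `C[C@@H]1C=C(CC(=O)N(C)C)N=N1` for the methyl member. At that end of the step, the reaction energy in electronic energy between the separate, relaxed molecules of the two sides at ωB97M-V/def2-TZVP//B3LYP-D3(BJ)/def2-SVP in the gas phase for the hydrogen member, -58.6 kcal/mol, is higher than that for the methyl member, -60.4 kcal/mol. The last comparison returns to the barriers: the barrier in electronic energy above the separated molecules at B3LYP-D3(BJ)/def2-SVP in the gas phase for the methyl member, 10.8 kcal/mol, is lower than that for the hydrogen member, 13.0 kcal/mol.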